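The bonds to be made and broken can be read off `C1COC([C:3](COC/[CH:9]=[CH:5]/[CH:8]=[CH2:2])=[CH2:7])O1>>C1COC([C@:3]23COC[C@@H:9]2[CH:5]=[CH:8][CH2:2][CH2:7]3)O1`: C2-C7 and C9-C3 are new on the right, and every bond between the reacting atoms on the left stays on the right, some of them at a changed order.

As drawn, from left to right, this step is an intramolecular Diels-Alder reaction.

What is the molecule on the left? It is an open-chain ether whose oxygen carries two methylene groups. One methylene leads to C9, the end of a diene that runs C9, C5, C8, C2. The other methylene leads to C3, which is joined by a double bond to C7. Diene and alkene therefore belong to one molecule, linked through three atoms: methylene, oxygen, methylene.

What becomes of the bonds already present? C2-C8, C5-C9 and C7-C3 are double bonds as drawn, and each drops to a single bond. C8-C5 is a single bond as drawn and rises to a double bond. Three double bonds stand among the reacting atoms on the left, and one stands among them on the right.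

What sits on the reacting atoms? C2 and C7 are methylene ends, each with two hydrogens and one carbon neighbour. C5 and C8 each carry one hydrogen and lie between other reacting atoms. C9 carries one hydrogen and the methylene of the link. C3 carries no hydrogen: it bears the other methylene of the link and a dioxolane ring, attached through the ring carbon that stands between the two oxygens. That acetal carbon is thus a direct neighbour of C3, and the ether oxygen stands two bonds from both C3 and C9.

What does the product look like? The new bonds C2-C7 and C9-C3 close a six-membered carbon ring made of C2, C8, C5, C9, C3 and C7. C9-C3 also closes a five-membered ring holding the ether oxygen, made of C9, C3, the two methylenes and that oxygen. The two rings share C9-C3. C3 is now bonded to four carbons: C7, C9, a methylene and the acetal carbon. The dioxolane ring is the same on both sides, and the product is drawn with a defined configuration at C3 and C9.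

Energies are electronic, at B3LYP-D3(BJ)/def2-SVP in the gas phase, counted from the minimum at the reactant end of the path; how far a bond has come means the share made of its change in Wiberg bond order between the path's two ends. 20.1 kcal/mol is the barrier, -31.4 kcal/mol the reaction energy. The saddle point in numbers: C2-C7 2.28 Å (bond order 0.37) and C9-C3 2.20 Å (bond order 0.33). At the saddle point the two forming bonds have come 36% of their way on the mean; its class, 166 steps computed alike, has a median of 35%, with eight of ten from 33% to 38%: this step lies inside that span. These steps split at their median reaction energy, -36.3 kcal/mol: the more downhill half has its saddle points at a median of 34%, the other half at 37%: in this class the bonds have come less far at the saddle points of the more downhill steps; this step is of the less downhill half. Beside two other classes computed alike, from the most downhill on, each with its median reaction energy and the median of how far the bonds have come at its saddle points: this step's own class, 166 steps: -36.3 kcal/mol, 35%; 657 steps of the kind a 1,3-dipolar cycloaddition of a diazo compound to an alkene: -23.3 kcal/mol, 34%; 128 steps of the kind a loss of dihydrogen from a five-membered ring (a 1,4-elimination across the ring): +10.1 kcal/mol, 47%. On a next step of this step's class allow for 3 points to either side of the class's median: eight of ten or more of its steps lie within that; less far the more downhill that next step is. At the more reliable ωB97M-V/def2-TZVP the median reaction energy for the 1,3-dipolar cycloaddition of a diazo compound to an alkene would be about -31 kcal/mol in place of -23.3 kcal/mol.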